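Two groups stand on the reacting atoms of `CC[N+:1](=[CH2:2])[O-:5].NC(=O)[CH:9]=[CH2:6]>>CC[N:1]1[CH2:2][CH2:6][C@@H:9](C(N)=O)[O:5]1`: an ethyl group on N1 and a carbamoyl group on C9.

The step drawn here, read from left to right, is a 1,3-dipolar cycloaddition of a nitrone to an alkene.

What are the molecules? On the left, the nitrone `[CH2:2]=[N+:1]([O-:5])CC` has a double bond from N1 to the methylene end C2, a formal positive charge on N1 and a formal negative charge on O5. Its partner, the alkene `[CH2:6]=[CH:9]C(N)=O`, has a double bond between the methylene end C6 and C9, which holds one hydrogen beside its carbamoyl group. On the right stands a single molecule, `CCN1CC[C@@H](C(N)=O)O1`.

Which bonds are new? Two bonds form. C2-C6 joins the methylene end of the nitrone to the methylene end of the alkene, and O5-C9 joins the oxygen of the nitrone to the carbon that bears the carbamoyl group.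

Which bonds are gone? No bond breaks as drawn. C2-N1 drops to a single bond, and C6-C9 drops to a single bond. The formal charges on N1 and O5 are gone from the product.

What does the product contain? N1, C2, C6, C9 and O5 make up a ring of five atoms. The carbamoyl group stands on the ring carbon next to O5, and C9 is a stereocentre, drawn with one definite configuration.

Everything here is at B3LYP-D3(BJ)/def2-SVP in the gas phase, the geometries and harmonic frequencies too; the class is one in which two molecules become one; both reaction energies are taken between the separate, relaxed molecules of the two sides, the reactant side's energy being taken off the product side's; each species counts as an ideal gas at 1 atm, 298.15 K. This step's reaction energy: -34.3 kcal/mol in electronic energy, -16.8 kcal/mol in free energy; the correction is +17.5 kcal/mol. The entropy term alone comes to +14.3 kcal/mol: the product is one molecule where two moved and turned freely, and that motion is now vibration; the remaining +3.2 kcal/mol of the correction comes from zero-point energy and thermal enthalpy. Over all 22,021 computed steps in which two molecules become one, whatever their class, none larger than 28 non-hydrogen atoms, the corrections centre on a median of +18.1 kcal/mol, with four in five between +16.1 kcal/mol and +19.7 kcal/mol; for a step whose class is not counted, that gives: electronic reaction energy plus 18.1 kcal/mol, margin 2.0 kcal/mol. The margin is too narrow for some kinds of joining, though, whose correction is only about 15 kcal/mol. For the 493 steps counted in this class alone the correction has a median of +17.5 kcal/mol and spans +16.6 kcal/mol to +18.5 kcal/mol in four cases of five; this step's own correction lies inside that range. The finer rule puts the reaction energy in free energy of a further step of the class at its electronic reaction energy plus 17.5 kcal/mol, margin 1.0 kcal/mol, as far as that range reaches from the median; it is the correction's spread that the margin measures: how accurate the reaction energy is at this level is another matter. Worked on this step, the rule by the count of molecules gives -16.2 kcal/mol; computed: -16.8 kcal/mol; 0.6 kcal/mol apart, inside the count's margin of 2.0 kcal/mol. With the class's median, -34.3 kcal/mol plus 17.5 kcal/mol, the estimate for this step, -16.8 kcal/mol, meets the computed value to the tenth; the nearer estimate is the class's.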